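Bonds to make and break, with the labels as drawn: `C=C[C:8]#[N+:9][O-:3].CC(C)(C)[C:7]#[CH:1]>>C=C[c:8]1[n:9][o:3][cH:1][c:7]1C(C)(C)C`. As drawn, from left to right, this step is a 1,3-dipolar cycloaddition of a nitrile oxide to an alkyne. Two bonds form, C8-C7 and O3-C1, and no bonded pair of atoms comes apart anywhere in the drawing. The nitrile oxide `C=C[C:8]#[N+:9][O-:3]` has a triple bond between C8 and N9, a positive formal charge on N9, and a negative formal charge on O3, which is singly bonded to N9. A vinyl group sits on C8. The alkyne `[CH:1]#[C:7]C(C)(C)C` is terminal: a triple bond joins C1 and C7, C1 carries the one hydrogen, and C7 carries a tert-butyl group. The substituted alkyne carbon C7 bonds to the nitrile oxide carbon C8, and the terminal carbon C1 bonds to the oxygen O3. The product `C=C[c:8]1[n:9][o:3][cH:1][c:7]1C(C)(C)C` is a neutral five-membered ring made up of C8, N9, O3, C1 and C7. The triple bonds drawn for C8-N9 and C7-C1 are ring bonds there, and the formal charges on N9 and O3 are gone. A barrier is counted from the separated molecules; a solvent model enters by single points alone, on the geometries optimised in the gas phase; the level is B3LYP-D3(BJ)/def2-SVP throughout, and the kind of energy is electronic. For this step the calculation gives a barrier of 15.1 kcal/mol in the gas phase and of 17.2 kcal/mol in a conductor-like polarizable continuum model of acetonitrile: the change of medium shifts the barrier by +2.1 kcal/mol. Looking at all 285 counted steps of this class, the shifts centre on a median of +2.0 kcal/mol, with eight of ten inside +1.1 kcal/mol to +2.9 kcal/mol; this step, itself counted, lies within that span. For a further step that belongs to this class, the barrier in the conductor-like model of acetonitrile is estimated as the one in the gas phase plus 2.0 kcal/mol, plus or minus 0.9 kcal/mol, the farthest that the span runs from its median; the margin tells how well the one medium's barrier can stand in for the other's, nothing on the continuum model's accuracy. On the present step 15.1 kcal/mol plus 2.0 kcal/mol comes out at 17.1 kcal/mol, beside 17.2 kcal/mol computed in the conductor-like model of acetonitrile; the two lie 0.1 kcal/mol apart, inside the margin; without the 2.0 kcal/mol of the rule the gap is 2.1 kcal/mol.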